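The bonds that have to be made and broken are named by the atom labels of the reaction `Fc1c(F)c(F)c([C@H:5]2[CH:6]=[CH:9][CH2:4][CH:7]=[CH:8]2)c(F)c1F>>Fc1c(F)c(F)c(-[c:5]2[cH:6][cH:9][cH:4][cH:7][cH:8]2)c(F)c1F.[H][H]`. As drawn, from left to right, this step is a loss of dihydrogen from a cyclohexa-1,4-diene to an arene. H5-H4 is the one new bond, and H5-C5 and C4-H4 break. The reactant `Fc1c(F)c(F)c([CH:5]2[CH:6]=[CH:9][CH2:4][CH:7]=[CH:8]2)c(F)c1F` contains a six-membered carbocycle with two carbon-carbon double bonds, C6-C9 and C7-C8, and two saturated ring carbons, C5 and C4. These two carbons are linked through C6 and C9 on one side of the ring and through C8 and C7 on the other. C5 carries H5 and a pentafluorophenyl group. C4 is a methylene carbon that carries H4 and one further hydrogen. Each of C6, C9, C7 and C8 carries one hydrogen. The two hydrogens that pair up are thus attached to different ring carbons, with two ring atoms between those carbons along either path. The products are `Fc1c(F)c(F)c(-[c:5]2[cH:6][cH:9][cH:4][cH:7][cH:8]2)c(F)c1F`, in which C5, C6, C9, C4, C7 and C8 make up a benzene ring bonded through C5 to the pentafluorophenyl group, and `[H][H]`, which consists of H5 and H4 alone. C5-C6, C5-C8, C9-C4 and C4-C7 are drawn single in the reactant and gain double-bond character as ring bonds of the arene. C6-C9 and C7-C8, drawn double in the reactant, become ring bonds of that same arene. As its zero a barrier has the reactant at its lowest located minimum; no structure was relaxed in a solvent model: each such model acts on the gas-phase geometries as they are; one level serves throughout, B3LYP-D3(BJ)/def2-SVP, and the energies are electronic. This step's barrier is 46.3 kcal/mol in the gas phase and 46.1 kcal/mol in a conductor-like polarizable continuum model of toluene, a shift of -0.2 kcal/mol with the change of medium. Taking the 117 counted steps of the class together, the median of the shifts is -0.2 kcal/mol, and -0.3 kcal/mol to -0.1 kcal/mol is the span of eight in ten; this step is one of the counted; it lies within that span. Should a further step of the class come up, the barrier in the gas phase less 0.2 kcal/mol serves as the estimate of the one in the conductor-like model of toluene, plus or minus 0.1 kcal/mol (so far does the span reach from its median); no error of a continuum model is in that margin, only the spread of the shift. For the step at hand, 46.3 kcal/mol less 0.2 kcal/mol gives 46.1 kcal/mol, the very value computed in the conductor-like model of toluene, to the tenth; the barrier in the gas phase, left as it is, lies 0.2 kcal/mol from the value computed in the conductor-like model of toluene.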